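In `O[C@@:5]12CC[C@@H:7]1[CH2:8]2>>O[C:5]1=[CH:8][CH2:7]CC1`, a hydroxyl group sits on the reacting carbon C5, and the reacting carbons C7 and C8 stand next to it. This step is classed by the bonds that change in it: a carbon-hydrogen bond forms, a carbon-carbon bond breaks, a carbon-hydrogen bond breaks and a carbon-carbon single bond becomes a double bond; the other members are steps that start from one molecule, taken from two public data sets and computed anew, that share this pattern. The class takes in which changing bonds share an atom and leaves out all else in a structure; in size the members go up to 10 non-hydrogen atoms. The reactant `O[C@@:5]12CC[C@@H:7]1[CH2:8]2` is a bicyclic alcohol with five ring carbons. A three-membered ring of C5, C7 and C8 shares the C5-C7 bond with a four-membered ring, in which two methylene groups link C5 to C7. C5 carries the hydroxyl group and three ring bonds. C7 carries one hydrogen and is bonded to C5, C8 and one of the two methylene groups. C8 is a methylene carbon bonded to C5 and C7, and H8 is one of its two hydrogens. The shared bond C5-C7 breaks. H8 shifts between the neighbouring carbons C8 and C7: C8-H8 breaks and C7-H8 forms. C5-C8 rises to a double bond. At the saddle point, C5, C7, H8 and C8 form a ring of four reacting atoms. The product `O[C:5]1=[CH:8][CH2:7]CC1` is an enol with a single five-membered carbon ring, in which C5 bears the hydroxyl group and the new double bond, C8 bears one hydrogen, and C7 is a methylene carbon. Barriers from the minimum at the reactant end of the path, in electronic energy, in the gas phase, on geometries optimised at B3LYP-D3(BJ)/def2-SVP. The barrier of this step: 64.2 kcal/mol at B3LYP-D3(BJ)/def2-SVP; 61.8 kcal/mol at ωB97M-V/def2-TZVP; the move, -2.4 kcal/mol. The 309 steps of its class computed alike show +2.7 kcal/mol in the median for that change, eight of ten between +0.1 kcal/mol and +5.4 kcal/mol: this step lies under the lower end of that span. What carries over to a next step computed alike is the barrier at B3LYP-D3(BJ)/def2-SVP plus the class's median, with an allowance of 2.7 kcal/mol, as an estimate of the barrier at ωB97M-V/def2-TZVP: it held in eight of ten or more of these steps. This step itself: 64.2 kcal/mol at B3LYP-D3(BJ)/def2-SVP against 61.8 kcal/mol at ωB97M-V/def2-TZVP, 2.4 kcal/mol apart; with the median added 66.9 kcal/mol, 5.1 kcal/mol apart: outside the allowance; here the barrier at B3LYP-D3(BJ)/def2-SVP taken as it is lies nearer than the sum. This step is one of the 309 steps counted.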